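How high is the barrier of this step, and how much does that number depend on the level of theory?

Start with the drawing, and take it slowly: `CC(C)[S@:2](=[O:5])[S:8][CH2:1]c1cc(F)cc(F)c1>>CC(C)[S:2][OH:5].Fc1cc(F)cc([CH:1]=[S:8])c1`. On the left, S2 carries an isopropyl group and O5, and it is also joined to S8. S8 links on to C1, and C1 bears H1 and a phenyl ring with two fluorine atoms. Now read across the arrow. The H1-O5 bond forms, while the H1-C1 bond and the S8-S2 bond break. C1-S8 rises to a double bond, and S2-O5 drops to a single bond. The step drawn here, read from left to right, is a syn elimination of a thiosulfinate over five centres, giving a thiocarbonyl compound and a sulfenic acid. At the saddle point the reacting atoms form a ring of five atoms.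

Your question needs one thing settled at the outset: a barrier is always a barrier at some level. The saddle point and the minima on both sides were optimised at B3LYP-D3(BJ)/def2-SVP, and every other level here is a single point on those geometries. One convention holds for what comes: the setting, unless another is named: electronic energy, B3LYP-D3(BJ)/def2-SVP, the gas phase, with a barrier measured from the reactant at its lowest located minimum. So ask two things. How much does each other level shift the barrier, and in which direction? And what barrier stands at each level?

Take the dispersion term to begin with: at B3LYP-D3(BJ)/def2-SVP, in electronic energy, the D3(BJ) dispersion term raises the barrier, counted from the reactant at its lowest located minimum, by 1.8 kcal/mol. Three further single points stand on the same geometries. For the first of them, set against B3LYP-D3(BJ)/def2-SVP, M06-2X/def2-TZVP//B3LYP-D3(BJ)/def2-SVP raises the barrier, counted from the reactant at its lowest located minimum, by 8.1 kcal/mol; both barriers are in electronic energy in the gas phase. For the second, set against B3LYP-D3(BJ)/def2-SVP, PBE0-D3(BJ)/def2-TZVP//B3LYP-D3(BJ)/def2-SVP raises the barrier, counted from the reactant at its lowest located minimum, by 6.8 kcal/mol; both barriers are in electronic energy in the gas phase. For the third, set against B3LYP-D3(BJ)/def2-SVP, ωB97M-V/def2-TZVP//B3LYP-D3(BJ)/def2-SVP raises the barrier, counted from the reactant at its lowest located minimum, by 10.5 kcal/mol; both barriers are in electronic energy in the gas phase.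

With the shifts in hand, we can turn to the barriers themselves. With the saddle point and the minima on both sides kept as optimised at B3LYP-D3(BJ)/def2-SVP, the barrier in electronic energy above the reactant at its lowest located minimum in the gas phase comes to 15.1 kcal/mol at B3LYP-D3(BJ)/def2-SVP, 13.3 kcal/mol at B3LYP/def2-SVP, 23.2 kcal/mol at M06-2X/def2-TZVP, 21.9 kcal/mol at PBE0-D3(BJ)/def2-TZVP and 25.6 kcal/mol at ωB97M-V/def2-TZVP.

Now the reaction energies, level by level in the same order. The geometry's own level has a reaction energy of 15.7 kcal/mol between the separate, relaxed molecules of the two sides, in electronic energy at B3LYP-D3(BJ)/def2-SVP in the gas phase. Next in line stands a reaction energy of 5.9 kcal/mol between the separate, relaxed molecules of the two sides, in electronic energy at B3LYP/def2-SVP//B3LYP-D3(BJ)/def2-SVP in the gas phase. The third entry is a reaction energy of 19.0 kcal/mol between the separate, relaxed molecules of the two sides, in electronic energy at M06-2X/def2-TZVP//B3LYP-D3(BJ)/def2-SVP in the gas phase. The fourth is a reaction energy of 26.0 kcal/mol between the separate, relaxed molecules of the two sides, in electronic energy at PBE0-D3(BJ)/def2-TZVP//B3LYP-D3(BJ)/def2-SVP in the gas phase. The fifth level brings a reaction energy of 21.2 kcal/mol between the separate, relaxed molecules of the two sides, in electronic energy at ωB97M-V/def2-TZVP//B3LYP-D3(BJ)/def2-SVP in the gas phase.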